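`Oc1ccc([C:8]([CH2:3][CH2:9][CH:7]=[CH2:6])=[CH2:2])cc1`

Let us start with the bonds. C6-C2 forms between the two methylene ends, and C9-C3 breaks in the middle of the chain. Around them the two double bonds move over: C6-C7 drops to a single bond while C7-C9 rises to a double bond, and on the other side C8-C2 drops to a single bond while C3-C8 rises to a double bond. Written out with its labels, the whole event is `Oc1ccc([C:8]([CH2:3][CH2:9][CH:7]=[CH2:6])=[CH2:2])cc1>>Oc1ccc([C:8](=[CH2:3])[CH2:2][CH2:6][CH:7]=[CH2:9])cc1`.

Look at what we draw on either side of the arrow. The reactant is `C=CCCC(=C)c1ccc(O)cc1` and the product is `C=CCCC(=C)c1ccc(O)cc1`. The hydroxyphenyl group stays on C8 throughout, and C8 is one of the six reacting atoms; only the labels tell us that anything has happened.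

The six reacting atoms close to a ring of six at the transition state, and here is the fork. The bonds that change are the same on both branches, and the branches go by the shape of that ring: boat and chair. What do we want to know? How long are the forming and the breaking bond at each saddle point? How high is each barrier? And which geometric quantity goes with the barrier?

We take the boat to begin with. Its optimised saddle point shows lengths of 2.16 Å for C6-C2 and 2.17 Å for C9-C3 at the boat transition state. Then the chair, where we find lengths of 1.80 Å for C6-C2 and 1.79 Å for C9-C3 at the chair transition state. Before we say anything about how far a bond has come, one convention: bond orders are Wiberg bond orders in the IAO basis and charges are IAO charges, at B3LYP-D3(BJ)/def2-SVP. With that settled, at the chair transition state, C9-C3 is less advanced than C6-C2. As for the place of the saddle point along the way, the transition state is central in both paths.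

Now we need energies, and the convention for them goes on the board too: unless something else is named, an energy here is an electronic energy at ωB97M-V/def2-TZVP on geometries from B3LYP-D3(BJ)/def2-SVP in the gas phase, and a barrier is counted from the reactant at its lowest located minimum. The two sides of the arrow are the same molecule, and for the balance the calculation gives that the reaction energy in electronic energy between the separate, relaxed molecules of the two sides at ωB97M-V/def2-TZVP//B3LYP-D3(BJ)/def2-SVP in the gas phase on the chair path, 0.0 kcal/mol, and that on the boat path, 0.0 kcal/mol, are about the same. The barriers come from the common zero, and in the calculation going from the chair path to the boat path raises the barrier in electronic energy above the reactant at its lowest located minimum at ωB97M-V/def2-TZVP//B3LYP-D3(BJ)/def2-SVP in the gas phase by 7.7 kcal/mol, from 36.9 kcal/mol to 44.6 kcal/mol. The verdict reads that the chair path is favoured over the boat path, of the paths computed.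

What sets the two saddle points apart? We go one question at a time. For the forming bond, C6-C2 at the chair transition state, 1.80 Å, is shorter than that bond at the boat transition state, 2.16 Å. For the breaking bond, C9-C3 at the chair transition state, 1.79 Å, is shorter than that bond at the boat transition state, 2.17 Å. Next the charges on the two atoms of the breaking bond. On one of them, the charge on C9 at the boat transition state, -0.27 e, is more negative than that at the chair transition state, -0.24 e, and on its partner, the charge on C3 at the chair transition state, -0.24 e, is more positive than that at the boat transition state, -0.27 e.

Does the picture of the two barriers look the same on the geometry's own energy surface? There, the barrier in electronic energy above the reactant at its lowest located minimum at B3LYP-D3(BJ)/def2-SVP in the gas phase on the boat path, 38.3 kcal/mol, is higher than that on the chair path, 30.3 kcal/mol.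

One question is left on the board. Does the C6-C2 distance at the transition state go along with the barrier here?

In this pair the lower barrier in electronic energy above the reactant at its lowest located minimum at ωB97M-V/def2-TZVP//B3LYP-D3(BJ)/def2-SVP in the gas phase goes with the shorter C6-C2 distance at the transition state.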